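The ring of atoms in which the bonds change is read from the reaction as drawn: `CC[C:2]#[N+:1][O-:7].O=C1C=CC(=O)[CH:3]=[C:4]1F>>CC[C:2]1=[N:1][O:7][C@@H:3]2C(=O)C=CC(=O)[C@:4]12F`. As drawn, from left to right, this step is a 1,3-dipolar cycloaddition of a nitrile oxide to an alkene. Five atoms make up that ring: C2, N1 and O7 from one molecule, C3 and C4 from the other. The nitrile oxide `CC[C:2]#[N+:1][O-:7]` carries an ethyl group on C2, with a formal positive charge on N1 and a formal negative charge on O7. The other molecule, `O=C1C=CC(=O)[C:4](F)=[CH:3]1`, is a fluorinated para-benzoquinone, a six-membered carbon ring with two carbonyl groups and two ring double bonds. Its reacting double bond is C4-C3: C4 bears the fluorine, C3 bears a hydrogen, and a carbonyl group stands next to each. The product, `CC[C:2]1=[N:1][O:7][C@@H:3]2C(=O)C=CC(=O)[C@:4]12F`, is one bicyclic molecule in which a five-membered isoxazoline ring shares an edge with the six-membered carbon ring. Two bonds are new on the product side: C2-C4 forms between the nitrile oxide carbon and the fluorine-bearing carbon, and O7-C3 forms between the oxygen and the hydrogen-bearing carbon. C4-C3 drops to a single bond, and C2-N1, triple on the left, is drawn double on the right. No connection between atoms is gone, and the formal charges on N1 and O7 are absent from the product. C4 is now a quaternary carbon bearing fluorine, and C3 and C4 are stereocentres as drawn. A single level serves throughout, B3LYP-D3(BJ)/def2-SVP in the gas phase, for geometries and harmonic frequencies too; the two reaction energies told here are taken between the separate, relaxed molecules of the two sides, as the product side's energy less the reactant side's; the class is one in which two molecules become one; free energies are for ideal gases at 298.15 K, each species at 1 atm. The correction of this step is +16.6 kcal/mol: its reaction energy is -31.9 kcal/mol in electronic energy and -15.3 kcal/mol in free energy. By itself the entropy term is +14.5 kcal/mol: of two molecules' translation and rotation only one molecule's is left in the product; the remaining +2.1 kcal/mol of the correction comes from zero-point energy and thermal enthalpy. Across all classes, over 22,021 computed steps in which two molecules become one (none larger than 28 non-hydrogen atoms), around a median of +18.1 kcal/mol, four in five of the corrections lie from +16.1 kcal/mol to +19.7 kcal/mol; without a class to go by, the estimate is the electronic reaction energy plus 18.1 kcal/mol, give or take 2.0 kcal/mol. That count is mostly of cycloadditions, though, and a whole class of any kind can lie outside its margin, often at about 15 kcal/mol. Within the class, over 1,539 counted steps, the correction has its median at +17.3 kcal/mol; +15.4 kcal/mol to +18.5 kcal/mol holds four of five; this step's own correction lies inside that range. On a further step of the class the estimate of the reaction energy in free energy is its electronic reaction energy plus 17.3 kcal/mol, give or take 1.9 kcal/mol, that range's farthest reach from its median; both margins are on the correction between the two kinds of energy, neither on the level's own error. For this step the count of molecules alone leads to -13.8 kcal/mol, the calculation to -15.3 kcal/mol: a gap of 1.5 kcal/mol, inside the count's margin of 2.0 kcal/mol. By the class's rule the estimate is -31.9 kcal/mol plus 17.3 kcal/mol, or -14.6 kcal/mol: a gap of 0.7 kcal/mol to the computed -15.3 kcal/mol, inside that rule's margin of 1.9 kcal/mol; on this step the class's rule is the closer of the two.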